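`CC(C)[C:8](=[O:6])/[CH:5]=[C:1](/C(F)(F)F)[O:3][SiH3:2]`

How high is the barrier of the step drawn below, and what does that number become in each kind of energy? On the structures, C1 carries the trifluoromethyl group and the oxygen O3, and O3 carries the silyl group around Si2. C8 carries the isopropyl group and the carbonyl oxygen O6. C5 holds one hydrogen and links C1 to C8 through a double bond to C1.

The reaction as drawn is `CC(C)[C:8](=[O:6])/[CH:5]=[C:1](/C(F)(F)F)[O:3][SiH3:2]>>CC(C)/[C:8]([O:6][SiH3:2])=[CH:5]/[C:1](C(F)(F)F)=[O:3]`.

As drawn, from left to right, this step is a 1,5-shift of a silyl group between the two oxygens of a silyl enol ether of a 1,3-dicarbonyl compound.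

The bond O6-Si2 forms and the bond O3-Si2 breaks. In the drawing, C8-C5 and C1-O3 each rise to a double bond, while O6-C8 and C5-C1 each drop to a single bond.

From the structures one would expect an easy passage of silicon between the two oxygens. The forecaster reasoned that silicon would expand its coordination readily. It reasoned that the cis enone should preset the two oxygens for the bridge, and that a small silyl group should make the bridging easier still. The forecaster reasoned that the isopropyl group should suit the ketone of the reactant. It thought that the trifluoromethyl ketone of the product should carry a penalty. It judged that silylation of the more basic oxygen O6 should offset this penalty only in part, so the step should run uphill.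

For the numbers, note that unless something else is named, an energy here is an electronic energy at ωB97M-V/def2-TZVP on geometries from B3LYP-D3(BJ)/def2-SVP in the gas phase, and a barrier is counted from the reactant at its lowest located minimum. Starting from electronic energy, the calculation gives a 6.5 kcal/mol barrier in electronic energy above the reactant at its lowest located minimum at ωB97M-V/def2-TZVP//B3LYP-D3(BJ)/def2-SVP in the gas phase.

The blind forecast of 16.0 kcal/mol for the barrier in electronic energy above the reactant at its lowest located minimum at ωB97M-V/def2-TZVP//B3LYP-D3(BJ)/def2-SVP in the gas phase lies 9.5 kcal/mol over the calculated value.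

Zero-point energy comes next, and the computed climb stands as a 6.8 kcal/mol barrier in electronic energy with zero-point energy above the reactant at its lowest located minimum at ωB97M-V/def2-TZVP//B3LYP-D3(BJ)/def2-SVP in the gas phase. Going from electronic energy to electronic energy with zero-point energy at B3LYP-D3(BJ)/def2-SVP in the gas phase moves the barrier, counted from the reactant at its lowest located minimum, by 0.3 kcal/mol, which counts as about the same.

The enthalpy of activation is the difference in enthalpy between the saddle point and the reactant: the electronic difference plus the zero-point term, the thermal energy of both structures and the pressure-volume term.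

For this quantity the calculation has a 6.1 kcal/mol barrier in enthalpy above the reactant at its lowest located minimum at ωB97M-V/def2-TZVP//B3LYP-D3(BJ)/def2-SVP in the gas phase. Going from electronic energy to enthalpy at B3LYP-D3(BJ)/def2-SVP in the gas phase moves the barrier, counted from the reactant at its lowest located minimum, by 0.4 kcal/mol, which counts as about the same.

The harmonic treatment of free energy yields an 8.5 kcal/mol barrier in free energy (harmonic, 1 atm) above the reactant at its lowest located minimum at ωB97M-V/def2-TZVP//B3LYP-D3(BJ)/def2-SVP in the gas phase. Going from electronic energy to free energy (harmonic, 1 atm) at B3LYP-D3(BJ)/def2-SVP in the gas phase raises the barrier, counted from the reactant at its lowest located minimum, by 2.0 kcal/mol.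

The treatment of low modes yields a 7.8 kcal/mol barrier in free energy (low modes after Grimme, 1 atm) above the reactant at its lowest located minimum at ωB97M-V/def2-TZVP//B3LYP-D3(BJ)/def2-SVP in the gas phase. Going from electronic energy to free energy (low modes after Grimme, 1 atm) at B3LYP-D3(BJ)/def2-SVP in the gas phase raises the barrier, counted from the reactant at its lowest located minimum, by 1.3 kcal/mol.

The standard state is the remaining variation: the harmonic treatment then has an 8.5 kcal/mol barrier in free energy (harmonic, 1 M) above the reactant at its lowest located minimum at ωB97M-V/def2-TZVP//B3LYP-D3(BJ)/def2-SVP in the gas phase, and the low-mode treatment has a 7.8 kcal/mol barrier in free energy (low modes after Grimme, 1 M) above the reactant at its lowest located minimum at ωB97M-V/def2-TZVP//B3LYP-D3(BJ)/def2-SVP in the gas phase.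

The step shows a reaction energy of 0.7 kcal/mol in electronic energy between the minima at the two ends of the path at ωB97M-V/def2-TZVP//B3LYP-D3(BJ)/def2-SVP in the gas phase. The two minima also have a reaction energy of 0.1 kcal/mol in electronic energy between the minima at the two ends of the path at B3LYP-D3(BJ)/def2-SVP in the gas phase. The two molecules have a reaction energy of 0.3 kcal/mol in electronic energy between the separate, relaxed molecules of the two sides at ωB97M-V/def2-TZVP//B3LYP-D3(BJ)/def2-SVP in the gas phase.

The blind forecast of 4.0 kcal/mol for the reaction energy in electronic energy between the separate, relaxed molecules of the two sides at ωB97M-V/def2-TZVP//B3LYP-D3(BJ)/def2-SVP in the gas phase lies 3.7 kcal/mol over the calculated value.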